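`Br[C:6]([CH:5]=[CH2:9])=[CH2:1].C/[N:7]=[CH:8]/C1CC1`

If I take this one saddle point to other levels of theory, how far does its barrier differ from level to level?

The bonds change in a ring of six reacting atoms at the saddle point, C1, C6, C5, C9, N7 and C8, and these atoms come from the two molecules on the left of `Br[C:6]([CH:5]=[CH2:9])=[CH2:1].C/[N:7]=[CH:8]/C1CC1>>C[N:7]1[CH2:9][CH:5]=[C:6](Br)[CH2:1][C@H:8]1C1CC1`. Let us read the structures slowly. In the diene `Br[C:6]([CH:5]=[CH2:9])=[CH2:1]`, C1 is doubly bonded to C6, which bears the bromine; C6 is singly bonded to C5, and C5 is doubly bonded to C9. In its partner `C/[N:7]=[CH:8]/C1CC1`, C8 carries the cyclopropyl group and is doubly bonded to N7, which carries a methyl group. Two bonds form, C1-C8 and C9-N7. C1-C6 drops to a single bond, C5-C9 drops to a single bond, C8-N7 drops to a single bond, and C6-C5 rises to a double bond. The product `C[N:7]1[CH2:9][CH:5]=[C:6](Br)[CH2:1][C@H:8]1C1CC1` is a six-membered ring with bromine on C6 and the cyclopropyl group on C8.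

As drawn, from left to right, this step is a hetero-Diels-Alder reaction of a diene with a heterodienophile.

The transition state is endo, with the cyclopropyl group as the reference group. The saddle point and the minima on both sides were optimised at B3LYP-D3(BJ)/def2-SVP, and every other level in this answer is a single point on those structures.

Two questions are open now. How high does the saddle point stand above the separated molecules? And how far do that barrier and the reaction energy differ from one level to the next?

For the energies, the setting, unless another is named: electronic energy, B3LYP-D3(BJ)/def2-SVP, the gas phase, with a barrier measured from the separated molecules. The step has to pass a barrier of 19.4 kcal/mol in electronic energy above the separated molecules at B3LYP-D3(BJ)/def2-SVP in the gas phase. Across the whole step the calculation finds a reaction energy of -33.9 kcal/mol in electronic energy between the separate, relaxed molecules of the two sides at B3LYP-D3(BJ)/def2-SVP in the gas phase.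

Now keep the structures and change the level. What does the next single point say? It brings a barrier of 21.5 kcal/mol in electronic energy above the separated molecules at M06-2X/6-31G(d)//B3LYP-D3(BJ)/def2-SVP in the gas phase. In electronic energy in the gas phase, the change from B3LYP-D3(BJ)/def2-SVP to M06-2X/6-31G(d)//B3LYP-D3(BJ)/def2-SVP raises the barrier, counted from the separated molecules, by 2.1 kcal/mol. For the whole step the same structures yield a reaction energy of -39.3 kcal/mol in electronic energy between the separate, relaxed molecules of the two sides at M06-2X/6-31G(d)//B3LYP-D3(BJ)/def2-SVP in the gas phase.

Take another level and ask the same two things. The saddle point now stands at a barrier of 20.4 kcal/mol in electronic energy above the separated molecules at PBE0-D3(BJ)/def2-TZVP//B3LYP-D3(BJ)/def2-SVP in the gas phase. The step as a whole comes out with a reaction energy of -37.2 kcal/mol in electronic energy between the separate, relaxed molecules of the two sides at PBE0-D3(BJ)/def2-TZVP//B3LYP-D3(BJ)/def2-SVP in the gas phase.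

The last two levels carry one functional with two different basis sets, so we read them as a pair. The first of the pair has a barrier of 22.2 kcal/mol in electronic energy above the separated molecules at ωB97X-D/def2-SVP//B3LYP-D3(BJ)/def2-SVP in the gas phase. In electronic energy in the gas phase, the change from B3LYP-D3(BJ)/def2-SVP to ωB97X-D/def2-SVP//B3LYP-D3(BJ)/def2-SVP raises the barrier, counted from the separated molecules, by 2.8 kcal/mol. Its figure for the whole step is a reaction energy of -41.9 kcal/mol in electronic energy between the separate, relaxed molecules of the two sides at ωB97X-D/def2-SVP//B3LYP-D3(BJ)/def2-SVP in the gas phase.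

What remains is the second basis set of the pair. There the saddle point stands at a barrier of 26.1 kcal/mol in electronic energy above the separated molecules at ωB97X-D/def2-TZVP//B3LYP-D3(BJ)/def2-SVP in the gas phase. In electronic energy in the gas phase, the change from B3LYP-D3(BJ)/def2-SVP to ωB97X-D/def2-TZVP//B3LYP-D3(BJ)/def2-SVP raises the barrier, counted from the separated molecules, by 6.7 kcal/mol. The whole step closes with a reaction energy of -34.5 kcal/mol in electronic energy between the separate, relaxed molecules of the two sides at ωB97X-D/def2-TZVP//B3LYP-D3(BJ)/def2-SVP in the gas phase.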